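`COC(=O)[C:5](C#N)=[N+:2]=[N-:8].C[C:9]#[C:3]C#N`

C5-C9 and N8-C3: are these the bonds to be made in `COC(=O)[C:5](C#N)=[N+:2]=[N-:8].C[C:9]#[C:3]C#N>>COC(=O)[C@@:5]1(C#N)[N:2]=[N:8][C:3](C#N)=[C:9]1C`, and which bonds have to give way?

As drawn, from left to right, this step is a 1,3-dipolar cycloaddition of a diazo compound to an alkyne.

Both are new on the product side. C5-C9 joins the diazo carbon to the alkyne carbon that bears the methyl group, and N8-C3 joins the terminal nitrogen to the alkyne carbon that bears a cyano group. No bond is lost outright and no atom leaves. C5-N2 drops to a single bond, and C9-C3, a triple bond on the left, is drawn as a double bond on the right.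

What are the two molecules on the left? In the diazo compound, C5 bears a methyl ester group and a cyano group, and the chain of C5, N2 and N8 carries a formal positive charge on N2 and a formal negative charge on N8. The second molecule is an alkyne with a methyl group on C9 and a cyano group on C3.

What is the molecule on the right? It is an uncharged five-membered ring of C5, N2, N8, C3 and C9. C5 is the one ring atom with no double bond. It carries four different groups, the ester group, the cyano group, N2 and C9, and is drawn as a stereocentre.

Electronic energies in the gas phase are used throughout; only the level of the energy changes: the geometries are those of B3LYP-D3(BJ)/def2-SVP; a reaction energy is the difference between the separate, relaxed molecules of the two sides. For this step the calculation gives a reaction energy of -33.4 kcal/mol at B3LYP-D3(BJ)/def2-SVP and of -28.9 kcal/mol at B3LYP-D3(BJ)/def2-TZVP, a shift of +4.5 kcal/mol. Among the 479 steps counted for this class, the median shift is +5.4 kcal/mol, with eight of ten between +4.5 kcal/mol and +7.5 kcal/mol; this step, one of those counted, lies at the lower end of that span. For a further step in this class, the estimate of the reaction energy at B3LYP-D3(BJ)/def2-TZVP is the value at B3LYP-D3(BJ)/def2-SVP plus 5.4 kcal/mol, give or take 2.1 kcal/mol, that span's farthest reach from its median; the margin tells how well the one level can stand in for the other in this class, not how accurate either is. For this step the rule yields -33.4 kcal/mol plus 5.4 kcal/mol, that is -28.0 kcal/mol; at B3LYP-D3(BJ)/def2-TZVP the calculation gives -28.9 kcal/mol; 0.9 kcal/mol apart, inside the margin. With the geometries unchanged, a better level, ωB97M-V/def2-TZVP, gives this step a reaction energy of -38.6 kcal/mol.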